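On seeing the two structures, the forecaster thought of the boron atom before anything else. The step as drawn is `Brc1ccc(/[CH:5]=[CH:9]/[CH2:8][B:2]2OCCO2)cc1>>Brc1ccc([C@H:5]([CH:9]=[CH2:8])[B:2]2OCCO2)cc1`. As drawn, from left to right, this step is a 1,3-borotropic shift of an allylboron compound. Reading the drawing, B2 is joined to C8 on the left and to C5 on the right, and it carries the two oxygen atoms of a cyclic ester throughout. C5 bears the bromophenyl ring on both sides. On the left C5 and C9 share the double bond; on the right C9 and C8 share it. So B2-C8 breaks, B2-C5 forms, C9-C5 drops to a single bond and C8-C9 rises to a double bond.

The forecaster reasoned that the lone pairs of the two oxygens would donate into the empty p orbital on boron. It reasoned that this orbital would then be less available for bonding to C5, which should raise the barrier above what a boron bearing only carbons would need. The aryl ring on C5 might help a little, but the forecaster judged that the ester oxygens would count for more. The forecaster argued that the step should be uphill, since the conjugation between the alkene and the bromophenyl ring would be lost and an isolated vinyl group would be left. An uphill step should push the transition state toward the product side. A late transition state was therefore expected. The forecaster inferred that B2-C5 would be the shorter of the two partial bonds at that point.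

Now the calculation takes over. One convention applies from here on: barriers are counted from the minimum at the reactant end of the path; unless something else is named they are given in electronic energy, in the gas phase, at ωB97X-D/def2-TZVP//B3LYP-D3(BJ)/def2-SVP. For this shift the calculation gives a barrier in electronic energy above the minimum at the reactant end of the path at ωB97X-D/def2-TZVP//B3LYP-D3(BJ)/def2-SVP in the gas phase that comes to 41.4 kcal/mol. The blind forecast of 33.0 kcal/mol for the barrier in electronic energy above the minimum at the reactant end of the path at ωB97X-D/def2-TZVP//B3LYP-D3(BJ)/def2-SVP in the gas phase came out 8.4 kcal/mol too low.

The bond that boron has to leave is the next thing to look at. The optimised reactant has B2-C8 measuring 1.57 Å at the reactant end of the path. Next comes B2-C8 measuring 1.92 Å at the transition state. The forecast of 2.15 Å for B2-C8 came out 0.23 Å too long.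

The new bond to boron comes next. The optimised structure has B2-C5 measuring 1.83 Å. The forecast of 2.05 Å for B2-C5 came out 0.22 Å too long. Side by side, B2-C5 at the transition state, 1.83 Å, is shorter than B2-C8, 1.92 Å. The product then has B2-C5 measuring 1.58 Å at the product end of the path.

What remains concerns the electrons, and for these numbers by bond order is meant the Wiberg bond order in the IAO basis, by charge the IAO charge, at B3LYP-D3(BJ)/def2-SVP. Boron comes with B2 with a charge of 0.50 e at the reactant end of the path and B2 with a charge of 0.50 e at the transition state. The carbon it leaves shows C8 with a charge of -0.40 e at the reactant end of the path and C8 with a charge of -0.34 e at the transition state. The carbon it reaches shows C5 with a charge of -0.16 e at the reactant end of the path and C5 with a charge of -0.22 e at the transition state.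

Around the boron the structure has a B2-C5 bond order of 0.50 and a B2-C8 bond order of 0.43. Along the carbon chain it has a C8-C9 bond order of 1.33 and a C9-C5 bond order of 1.19. Along the path the bonds change in one stage. B2-C5 has made 53% of its change in bond order at the transition state, and B2-C8 has made 55% of its change in bond order. The two forming and breaking bonds have made 54% of their change in bond order on average. The blind forecast that the transition state would be late does not hold: this is a central transition state.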